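`C1C[C:6](=[CH2:5])[C:9]1=[CH2:3].Clc1ccccc1[CH:8]=[O:4]`

I start with the ring of reacting atoms at the saddle point: six atoms, C3, C9, C6, C5, O4 and C8. Its shape at that point is endo. Before I go further, I write the step down as drawn: `C1C[C:6](=[CH2:5])[C:9]1=[CH2:3].Clc1ccccc1[CH:8]=[O:4]>>Clc1ccccc1[C@@H:8]1[CH2:3][C:9]2=[C:6](CC2)[CH2:5][O:4]1`. As drawn, from left to right, this step is a hetero-Diels-Alder reaction of a diene with a heterodienophile.

Now I read the structures. C9 and C6 are neighbours in a four-membered ring. Each carries a methylene end, C3 on C9 and C5 on C6. In the other molecule, C8 is the aldehyde carbon, double-bonded to O4, and it carries the chlorinated benzene ring. Two bonds form: C3-C8 and C5-O4. C8-O4 drops to a single bond. C3-C9 and C6-C5 drop to single bonds as well. C9-C6 rises to a double bond, and the four-membered ring stays in the product.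

So the atoms are settled, and I turn to the energies. How high is the saddle point? What reaction energy comes with it? How far does each number differ from level to level? I fix the structures first: the saddle point and the minima on both sides were optimised at B3LYP-D3(BJ)/def2-SVP, and every other level here is a single point on those structures.

The level is B3LYP-D3(BJ)/def2-SVP in the gas phase, the energies are given in electronic energy and a barrier is counted from the separated molecules, unless something else is named. At the level of the optimisation, the calculation finds a barrier that comes to 16.9 kcal/mol in electronic energy above the separated molecules at B3LYP-D3(BJ)/def2-SVP in the gas phase. Beside it stands a -20.2 kcal/mol reaction energy in electronic energy between the separate, relaxed molecules of the two sides at B3LYP-D3(BJ)/def2-SVP in the gas phase.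

I begin the tour by keeping the functional's name and changing the basis set. This single point gives a barrier that comes to 16.4 kcal/mol in electronic energy above the separated molecules at B3LYP-D3(BJ)/6-31G(d)//B3LYP-D3(BJ)/def2-SVP in the gas phase. With it comes a -19.8 kcal/mol reaction energy in electronic energy between the separate, relaxed molecules of the two sides at B3LYP-D3(BJ)/6-31G(d)//B3LYP-D3(BJ)/def2-SVP in the gas phase. Set against B3LYP-D3(BJ)/def2-SVP, B3LYP-D3(BJ)/6-31G(d)//B3LYP-D3(BJ)/def2-SVP moves the barrier, counted from the separated molecules, by 0.5 kcal/mol: the two values count as about the same; both barriers are in electronic energy in the gas phase.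

My next stop is PBE0-D3(BJ)/def2-TZVP. I note a barrier that comes to 17.3 kcal/mol in electronic energy above the separated molecules at PBE0-D3(BJ)/def2-TZVP//B3LYP-D3(BJ)/def2-SVP in the gas phase. The same structures yield a -24.9 kcal/mol reaction energy in electronic energy between the separate, relaxed molecules of the two sides at PBE0-D3(BJ)/def2-TZVP//B3LYP-D3(BJ)/def2-SVP in the gas phase. Set against B3LYP-D3(BJ)/def2-SVP, PBE0-D3(BJ)/def2-TZVP//B3LYP-D3(BJ)/def2-SVP moves the barrier, counted from the separated molecules, by 0.4 kcal/mol: the two values count as about the same; both barriers are in electronic energy in the gas phase.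

I move on to M06-2X/6-311+G(d,p). Here I find a barrier that comes to 19.6 kcal/mol in electronic energy above the separated molecules at M06-2X/6-311+G(d,p)//B3LYP-D3(BJ)/def2-SVP in the gas phase. Its partner is a -24.1 kcal/mol reaction energy in electronic energy between the separate, relaxed molecules of the two sides at M06-2X/6-311+G(d,p)//B3LYP-D3(BJ)/def2-SVP in the gas phase. Set against B3LYP-D3(BJ)/def2-SVP, M06-2X/6-311+G(d,p)//B3LYP-D3(BJ)/def2-SVP raises the barrier, counted from the separated molecules, by 2.7 kcal/mol; both barriers are in electronic energy in the gas phase.

Two levels remain, and I take ωB97X-D/6-311+G(d,p) now. The calculation yields a barrier that comes to 21.5 kcal/mol in electronic energy above the separated molecules at ωB97X-D/6-311+G(d,p)//B3LYP-D3(BJ)/def2-SVP in the gas phase. Alongside stands a -21.4 kcal/mol reaction energy in electronic energy between the separate, relaxed molecules of the two sides at ωB97X-D/6-311+G(d,p)//B3LYP-D3(BJ)/def2-SVP in the gas phase. Set against B3LYP-D3(BJ)/def2-SVP, ωB97X-D/6-311+G(d,p)//B3LYP-D3(BJ)/def2-SVP raises the barrier, counted from the separated molecules, by 4.6 kcal/mol; both barriers are in electronic energy in the gas phase.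

The tour ends at ωB97M-V/def2-TZVP. I write down a barrier that comes to 22.0 kcal/mol in electronic energy above the separated molecules at ωB97M-V/def2-TZVP//B3LYP-D3(BJ)/def2-SVP in the gas phase. With that barrier goes a -22.7 kcal/mol reaction energy in electronic energy between the separate, relaxed molecules of the two sides at ωB97M-V/def2-TZVP//B3LYP-D3(BJ)/def2-SVP in the gas phase. Set against B3LYP-D3(BJ)/def2-SVP, ωB97M-V/def2-TZVP//B3LYP-D3(BJ)/def2-SVP raises the barrier, counted from the separated molecules, by 5.1 kcal/mol; both barriers are in electronic energy in the gas phase.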